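These notes begin where the forecaster's first thought began, at the drawn reaction. Here it is: `C/N=[C:8](\O)[C:2](C)(C)[CH2:1]N>>C[C:2](C)=[CH:1]N.C/N=[CH:8]/O`. The forecaster thought at once of a concerted four-center fragmentation.

Reading the drawing for myself: C8 is double-bonded to the nitrogen that bears a methyl group, and it also carries the hydroxyl group. C2 carries two methyl groups and links C8 to C1. C1 carries the amino group and H1. On the list of changes, C8-H1 forms, H1-C1 and C8-C2 break, and C2-C1 rises to a double bond. The small fragment keeps C8, its nitrogen and its hydroxyl group, and gains H1; the other fragment keeps C2, C1, the two methyl groups and the amino group. At the transition state the reacting atoms form a ring of four atoms.

Back to the forecast. The forecaster reasoned that H1 would migrate straight from C1 to C8 as C8-C2 breaks, and that the electrons left on C2 and C1 would collapse into the new carbon-carbon double bond. The forecaster judged this kind of hydrogen transfer intrinsically expensive because orbital overlap in the tight ring should be poor. It argued that the migrating hydrogen would want a nearly linear arrangement that the ring could not provide. Some things should lower the cost, though. The forecaster expected the nitrogen and the hydroxyl group on C8 to stabilize whatever charge or radical character would develop there. It assumed that C8 would take up H1 without much rehybridization. The forecaster thought that conjugation of the emerging double bond with the nitrogen lone pair would give the product side moderate stabilization. The forecaster inferred a barrier height from this balance of cost and help. It expected C8-C2 to be stretched beyond a single bond and C8-H1 to be still long, with H1 roughly midway between the two carbons. The forecaster concluded that both bonds would be partly made and partly broken and that the transition state would be central.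

On to the calculation, with the height of the climb to begin with. What follows is electronic energy at B3LYP-D3(BJ)/def2-SVP in the gas phase wherever nothing else is named, with each barrier counted from the minimum at the reactant end of the path. The step faces a 73.8 kcal/mol barrier in electronic energy above the minimum at the reactant end of the path at B3LYP-D3(BJ)/def2-SVP in the gas phase. The blind forecast of 68.0 kcal/mol for the barrier in electronic energy above the minimum at the reactant end of the path at B3LYP-D3(BJ)/def2-SVP in the gas phase lies 5.8 kcal/mol under the calculated value. For the whole step the calculation has a reaction energy of 12.9 kcal/mol in electronic energy between the minima at the two ends of the path at B3LYP-D3(BJ)/def2-SVP in the gas phase.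

Next, the geometry, beginning with the new bond to hydrogen. The optimised structures have a C8-H1 distance of 1.10 Å at the product end of the path and a C8-H1 distance of 1.24 Å at the transition state. The forecast of 1.45 Å for C8-H1 is 0.21 Å longer than the calculated value.

Now the carbon-carbon bond that breaks. It starts at a C8-C2 distance of 1.52 Å at the reactant end of the path and stands at a C8-C2 distance of 1.55 Å at the transition state. The forecast of 2.15 Å for C8-C2 is 0.60 Å longer than the calculated value.

That leaves the bond H1 has to give up, which starts at an H1-C1 distance of 1.11 Å at the reactant end of the path and stands at an H1-C1 distance of 1.85 Å at the transition state. Setting the two bonds to the travelling hydrogen side by side, C8-H1 at the transition state, 1.24 Å, is shorter than H1-C1, 1.85 Å. H1 thus lies nearer to C8 than the forecaster's guess of roughly midway had placed it.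

Distances are only one view of the saddle point, so I want the electrons too. By bond order is meant the Wiberg bond order in the IAO basis, by charge the IAO charge. The two bonds to H1 come with a C8-H1 bond order of 0.65 at the transition state and an H1-C1 bond order of 0.20. The carbon skeleton has a C8-C2 bond order of 0.90 and a C2-C1 bond order of 0.99.

Now, how far has each bond come? C8-H1 has covered 72% of the way to its product bond order. For the old bond to hydrogen, H1-C1 has covered 79% of the way to its product bond order. In the skeleton, C8-C2 has covered 5% of the way to its product bond order. On average the three forming and breaking bonds stand at 52% of their change in bond order. As for the sequence, along the path H1-C1 and C8-H1 change together, and along the path C8-H1 changes before C8-C2. On the overall look of the saddle point, the blind forecast that the transition state would be central holds: this is a central transition state.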